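Which bonds have to be made and broken, between which labelled atoms, when `CC(=O)[N-:8]/[N+:9](C)=[N:4]/C.C[Se][CH:7]=[CH2:1]>>C[Se][C@@H:7]1[N:4](C)[N:9](C)[N:8](C(C)=O)[CH2:1]1` is read from left to right? The step drawn here, read from left to right, is a 1,3-dipolar cycloaddition of an azimine to an alkene. The bonds to be made are N4-C7 and N8-C1, and both are new on the product side. N4-N9 drops to a single bond, and C7-C1 drops to a single bond. The azimine on the left is an open chain of three nitrogens, N8, N9 and N4. N8 carries the formal negative charge and an acetyl group, N9 carries the formal positive charge and a methyl group, and N4, the double-bond partner of N9, carries a methyl group. The alkene is methyl vinyl selenide: C7 bears the methylseleno group and one hydrogen, and C1 is a methylene end. The right side is a single molecule with no formal charges, built on a saturated five-membered ring of three nitrogens and two carbons, in the sequence C7, N4, N9, N8, C1. C7 is a stereocentre there, drawn with one definite configuration.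

The comparison is of electronic energies in the gas phase; one set of geometries, optimised at B3LYP-D3(BJ)/def2-SVP, serves both levels; a reaction energy is the difference between the separate, relaxed molecules of the two sides. From B3LYP-D3(BJ)/def2-SVP to B3LYP-D3(BJ)/def2-TZVP this step's reaction energy goes from -49.2 kcal/mol to -39.3 kcal/mol; that is a shift of +9.9 kcal/mol. In this class, with 232 steps counted, the median shift is +10.0 kcal/mol and eight of ten fall between +8.5 kcal/mol and +11.5 kcal/mol; among those counted, this step lies inside that span. As to a further step of the class, add 10.0 kcal/mol to the value at B3LYP-D3(BJ)/def2-SVP, and the result estimates its reaction energy at B3LYP-D3(BJ)/def2-TZVP, with a margin of 1.5 kcal/mol, that span's farthest reach from its median; such a margin covers the move from one level to the other and says nothing of the error left at the second. On this step: -49.2 kcal/mol plus 10.0 kcal/mol gives -39.2 kcal/mol, against -39.3 kcal/mol at B3LYP-D3(BJ)/def2-TZVP; the difference, 0.1 kcal/mol, is inside the margin.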